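`[H]/N=C(/C)[C:1]1(N)[CH2:7][O:2][CH2:8]1`

The ring of atoms to watch is the four-membered one in the reactant, running C1, C7, O2, C8 and back to C1: `[H]/N=C(/C)[C:1]1(N)[CH2:7][O:2][CH2:8]1>>[H]/N=C(/C)[C:1](N)=[CH2:8].[O:2]=[CH2:7]`. This step is classed by the bonds that change in it: a carbon-carbon bond breaks, a carbon-oxygen bond breaks, a carbon-carbon single bond becomes a double bond and a carbon-oxygen single bond becomes a double bond; the other members are steps that start from one molecule, taken from two public data sets and computed anew, that share this pattern. For the class it counts which bonds change and which of them share an atom, nothing else in the molecule; no member has more than 9 non-hydrogen atoms.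

Note to self on the drawing. The reactant `[H]/N=C(/C)[C:1]1(N)[CH2:7][O:2][CH2:8]1` is an oxetane: three ring carbons and one ring oxygen, all saturated. C1 is the quaternary ring carbon. Beyond its ring bonds to C7 and C8 it carries an amino group and an imine carbon; that imine carbon bears a methyl group and a double bond to a nitrogen with one hydrogen on it. C7 and C8 are methylene carbons, each with two hydrogens, and both are bonded to O2, which has no other partner. Two bonds break, C1-C7 and C8-O2, and they share no atom. At the saddle point the reacting atoms form a ring of four atoms. C1-C8 rises to a double bond, and in the open-chain product `[H]/N=C(/C)[C:1](=[CH2:8])N` C1 now bears C8 as a terminal methylene. C7-O2 rises to a double bond, and that pair with its two hydrogens is formaldehyde, `C=O`.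

One level throughout, B3LYP-D3(BJ)/def2-SVP, gas phase, geometries and harmonic frequencies included; in this class one molecule passes through the saddle point; each barrier is taken from the minimum at the reactant end of the path. The energy that vibrations keep at absolute zero, the zero-point energy, differs between starting point and saddle point: that difference is added to the electronic barrier. With zero-point energy the barrier of this step reads 60.2 kcal/mol, in electronic energy 64.1 kcal/mol: they differ by the correction, -3.9 kcal/mol. 90 of this class's steps give a median correction of -3.1 kcal/mol; their middle four fifths span -4.0 kcal/mol to -2.4 kcal/mol; the step told here lies inside that range. The rule to carry over: electronic barrier less 3.1 kcal/mol gives the barrier with zero-point energy, within 0.9 kcal/mol for at least four in five counted steps. For this step the median correction gives 61.0 kcal/mol, the computed barrier 60.2 kcal/mol: a gap of 0.8 kcal/mol, inside the margin.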